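The question is how high the barrier of the step below lies and what its transition state looks like. Before any calculation, the forecaster could see the structures, the bonds that change, the level and the medium; it could see no number from the calculation.

The step as drawn is `CO[C:4]1=[C:3](C)[CH2:8]S[CH2:1]1>>CO[c:4]1[c:3](C)[cH:8]s[cH:1]1.[H][H]`. As drawn, from left to right, this step is a loss of dihydrogen from a five-membered ring (a 1,4-elimination across the ring).

Read the reactant round the ring. C4 carries the methoxy group and is double-bonded to C3. C3 carries the methyl group and is joined to C8, C8 is joined to the ring sulfur, and the sulfur is joined to C1, which closes the ring back to C4. C8 and C1 each bear two hydrogens, and H8 and H1 are the two that leave. Neither substituent stands on a carbon that loses hydrogen. Two bonds break, H8-C8 and C1-H1, and one bond forms, H8-H1. In the product ring, C8-C3 and C4-C1 gain double-bond character, while C3-C4 loses some.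

The forecaster reasoned that two strong carbon-hydrogen bonds had to stretch before the new contact between the hydrogens repaid the cost. It expected the substituents to change the barrier only slightly. The forecaster argued that the methoxy group on C4 pushed electron density toward C1. The C1-H1 bond should therefore stretch somewhat further than H8-C8 at the transition state. The methyl group on C3 was thought to act on C8 in the same way but more weakly. The forecaster assumed that the reorganisation of the bonds was symmetric. A transition state near the middle of the path would result. The forecaster guessed a number for the barrier and a length for each breaking bond.

The answer begins with the energies. Here, unless the sentence names something else, read every energy as electronic energy at ωB97M-V/def2-TZVP on geometries from B3LYP-D3(BJ)/def2-SVP in the gas phase and every barrier as measured from the minimum at the reactant end of the path. The calculation gives the step a barrier that comes to 63.8 kcal/mol above the minimum at the reactant end of the path, in electronic energy at ωB97M-V/def2-TZVP//B3LYP-D3(BJ)/def2-SVP in the gas phase. The blind forecast of 45.0 kcal/mol for the barrier in electronic energy above the minimum at the reactant end of the path at ωB97M-V/def2-TZVP//B3LYP-D3(BJ)/def2-SVP in the gas phase turned out 18.8 kcal/mol too low. The step as a whole comes with a 14.3 kcal/mol reaction energy between the minima at the two ends of the path, in electronic energy at ωB97M-V/def2-TZVP//B3LYP-D3(BJ)/def2-SVP in the gas phase.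

Next come the two bonds to hydrogen that must break. The path starts from H8-C8 at 1.10 Å at the reactant end of the path and C1-H1 at 1.10 Å. The saddle point has H8-C8 at 1.54 Å at the transition state. For this distance, the forecast of 1.43 Å for H8-C8 turned out 0.11 Å too short. The other breaking bond appears in the optimised structure as C1-H1 at 1.54 Å. The forecast of 1.47 Å for C1-H1 turned out 0.07 Å too short, which counts as a hit. Set side by side, H8-C8 at the transition state, 1.54 Å, and C1-H1, 1.54 Å, are about the same. The bond being made stands with H8-H1 at 1.05 Å at the transition state, and the path ends with H8-H1 at 0.76 Å at the product end of the path.

Lengths alone leave open how the electrons are shared out at the saddle point, and the bond orders speak to that. Throughout, charges are IAO charges and bond orders are Wiberg bond orders in the IAO basis, at B3LYP-D3(BJ)/def2-SVP. The computed structure has an H8-C8 bond order of 0.45 at the transition state, a C1-H1 bond order of 0.45 and an H8-H1 bond order of 0.44. Within the ring, the same point has a C8-C3 bond order of 1.27, a C4-C1 bond order of 1.23 and a C3-C4 bond order of 1.47.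

The two hydrogens that leave can also be followed by their charges. The calculation has H8 with a charge of 0.13 e at the reactant end of the path and H8 with a charge of -0.01 e at the transition state. For the other hydrogen, the values are H1 with a charge of 0.14 e at the reactant end of the path and H1 with a charge of 0.01 e at the transition state.

What remains is the look of the transition state, and that is a matter of how far each bond has come. H8-C8 stands at 51% of its change in bond order, and C1-H1 stands at 52% of its change in bond order. At the transition state, C1-H1 and H8-C8 are about equally far along. For the bond being made, H8-H1 stands at 44% of its change in bond order at the transition state. The three forming and breaking bonds have made 49% of their change in bond order on average. The saddle point carries a synchronicity of 0.95 at the transition state. The path runs in one stage, and along the path C1-H1 and H8-C8 change together. Likewise, along the path H8-C8 and H8-H1 change together. On the position of the saddle point, the blind forecast that the transition state would be central holds: this is a central transition state.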